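Which bonds form and which break when this copper hydride meets its alkene? Here is the step, from the copper hydride complex to the copper alkyl: `[CuH:3]<-1<-2(<-[CH2:1]=[CH:4]2CC(/C=C2/C(=O)CC[C@H]2C(=C)C)(C)C)<-[P](c2c(cccc2)[P]1(C)C)(C)C>>[Cu:3]<-1(<-[P](C)(c2c([P]1(C)C)cccc2)C)[CH2:1][CH2:4]CC(C)(C)/C=C1\[C@@H](CCC1=O)C(C)=C`

By the drawing, C4-H3 forms, and Cu3-H3 and Cu3-C4 break. What happens here is an insertion of an alkene into a copper-hydrogen bond that leaves copper on the end carbon. Now read the metal in the drawing. In the starting complex Cu3 holds bis(dimethylphosphino)benzene. Both phosphorus atoms bond to Cu3, and with the pair of benzene carbons between them they make a five-membered chelate ring. Cu3 also carries H3 and holds C1 and C4, the carbons of the terminal alkene, side-on. C1 is the bare end of that alkene, with its own two hydrogens. C4 bears one hydrogen and the rest of the molecule, a chain ending in a five-membered ring ketone that carries an isopropenyl group. At the end, C4 is a methylene group in a saturated chain, and the ketone ring with its isopropenyl group stands as drawn at the start.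

The neural network potential OrbMol v2 gave the energies and geometries; the potential was trained to reproduce ωB97M-V/def2-TZVPD, and a small network, taught at that level on copper hydride insertions that leave copper on the inner carbon and on like steps at other metals, but on none that leave copper on the end carbon, corrected both geometries and energies.

The drawing leaves some questions open. Which way round does the alkene add? The drawing fixed the direction of addition, the calculation did not find it, and the direction that puts Cu3 on C4 is not part of this account. Might the hydride go for the ketone or for another alkene of this molecule first? Whether the hydride would take another group of the molecule first was not examined. What spin state do the structures carry? All three points were treated with paired spins, as a singlet.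

Now follow the atoms through the path, starting with the bonds at copper. Cu3-H3 goes from 1.59 Å at the start to 1.61 Å at the transition state. Cu3-C4 runs from 2.16 Å at the start to 2.10 Å in the transition state. Next comes the carbon pair of the alkene. C4-C1 is 1.36 Å at the start and 1.42 Å at the saddle point. Last comes the hydrogen on its way to carbon. At the transition state C4-H3 is 1.66 Å. Bond lengths at the end are not given, as too few were checked.

That leaves the energies. Barriers are counted from the starting form, in gas-phase electronic energy. The path makes a climb of 12.1 kcal/mol to the saddle point. A single initial conformer lies behind the barrier. The end lies 11.3 kcal/mol below the start, and the end form sits behind a return barrier of 23.4 kcal/mol. Zero-point energy is left out of the electronic energies, while a hydrogen moves in this step.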